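`[O:8]=[C:7]([c:4]1[cH:1]c2cc(ccc2[nH]1)/C(N)=N/[H])[N:3]([CH3:2])[CH2:5][C:6](N[C@H](CC(O)=O)c1ccccc1)=O`

The part that moves is the bond C7-N3, which links the carbonyl carbon C7 to the nitrogen N3 in this molecule: `[O:8]=[C:7]([c:4]1[cH:1]c2cc(ccc2[nH]1)/C(N)=N/[H])[N:3]([CH3:2])[CH2:5][C:6](N[C@H](CC(O)=O)c1ccccc1)=O`. The step is a rotation about the carbon-nitrogen bond of a tertiary amide. The carbonyl carbon C7 carries the oxygen O8 and the ring carbon C4, and C4 belongs to the five-membered ring of an indole, between the ring nitrogen and the ring carbon C1. The origin of both energies and geometries is OrbMol v2 (a neural network potential). The six-membered ring of that indole bears an amidine group at its far edge. The nitrogen N3 carries the methyl carbon C2 and the methylene carbon C5. From C5 the chain runs on to the carbonyl carbon C6, then through a secondary amide to a stereogenic carbon that holds a phenyl ring and an acetic acid arm.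

The drawing fixes these bonds and leaves the shape open. Which group on N3 lies on the side of O8 at each end of the motion? By what path does one group give way to the other? Does the bond C7-N3 change in length as it turns, and does N3 stay flat or fold? How does the carbonyl respond? Do the indole and the chain stay still while the amide turns? What does the passage cost in energy, and how do the two minima compare?

At the start C5 stands on the side of O8, and at the end C2 does. The torsion angle O8-C7-N3-C2 moves from about 155° through 67° at the saddle point to about 5°, and the torsion O8-C7-N3-C5 moves from about -5° at the start to -68° in the transition state and to about -140° at the end. At the transition state both groups on N3 lean toward O8, one on each face of the carbonyl plane. The atoms at the turning bond come next. At the saddle point C7-N3 reads 1.44 Å; it is 1.36 Å at the start and 1.38 Å at the end. The total of the bond angles around N3 reads about 345° in the transition state, against 358° at the start and 351° at the end. C7-O8 runs from 1.23 Å at the start to 1.21 Å in the transition state and to 1.22 Å at the end. C7-C4 moves from 1.48 Å through 1.46 Å in the transition state to 1.48 Å. The group joined through C7-C4 turns as well: at the saddle point the departure from flat about C7-C4 comes to about 0°; it is about 30° at the start and about 40° at the end. The group joined through C5-C6 turns as well. OrbMol v2 imitates ωB97M-V/def2-TZVPD. The energies come from the same calculation as the shapes. Counting starts at the starting minimum, in gas-phase electronic energy. The passage from the start to the saddle point crosses a 13.2 kcal/mol barrier. One starting conformer underlies the barrier. The second minimum sits 3.4 kcal/mol above the first, which leaves a return barrier of 9.8 kcal/mol. Only one of the two paths over the top was followed.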